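`CC1(C)Cc2o/c(=N\C3CCCCC3)oc2[C:3](=[O:5])C1.[RuH:6]<-1<-2<-3<-4<-5<-6([N](S(=O)(C)=O)CC[NH2:1]6)<-[cH]6[cH]5[cH]4[cH]1[cH]3[cH]26`

You asked how this ketone picks up its two hydrogens. The ketone carbon C3 carries O5 by a double bond and belongs to a six-membered ring with two methyl groups on one carbon; that ring shares an edge with a five-membered ring holding two oxygens and, on the carbon between them, a cyclohexyl imine. Neither C3 nor O5 holds a bond to Ru6 in the drawing. Here is the step. `CC1(C)Cc2o/c(=N\C3CCCCC3)oc2[C:3](=[O:5])C1.[RuH:6]<-1<-2<-3<-4<-5<-6([N](S(=O)(C)=O)CC[NH2:1]6)<-[cH]6[cH]5[cH]4[cH]1[cH]3[cH]26>>CC1(C)Cc2o/c(=N\C3CCCCC3)oc2[C@@H:3]([OH:5])C1.[Ru:6]<-1<-2<-3<-4<-56([N](S(=O)(=O)C)CC[NH:1]6)<-[cH]6[cH]1[cH]2[cH]3[cH]4[cH]56`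

What happens here is the reduction of a carbonyl group by a ruthenium hydride and the amine bound beside it. Now look at the metal. In the starting complex Ru6 bears benzene and a mesylated ethylenediamine. OrbMol v2 (a neural network potential) produced both energies and geometries. Ru6 also carries H6 as a hydride, and N1, the amine nitrogen of that diamine, is bonded to Ru6 and carries H1 as its proton, while the second nitrogen holds the sulfonyl group. Those two hydrogens are the atoms that travel. As drawn, C3-H6 and O5-H1 form, and Ru6-H6 and N1-H1 break.

The drawing leaves several questions open, and I will take them in turn. Do the two molecules drift apart at either end of the step? At the start and at the end the two molecules make up a single complex. How does the ketone lie against the metal complex? In the arrangement computed, the aromatic ring on C3 faces the ring ligand of Ru6.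

How far have the two hydrogens travelled between their old and new partners? At the saddle point C3-H6 is 1.19 Å, and Ru6-H6 is 2.01 Å in the transition structure. At the saddle point N1-H1 is 1.16 Å, and at the transition state O5-H1 comes to 1.37 Å. At the saddle point the hydride lies nearer to carbon than to the metal but still bridges both, and the proton is on the move. And the bonds that stay in place? O5-C3 stands at 1.33 Å at the saddle, and at the saddle point Ru6-N1 is 2.09 Å. How straight are the two paths? The angle Ru6-H6-C3 is 143° in the transition state, and the angle N1-H1-O5 is 166° at the saddle. What about distances in the first minimum and in the second minimum? No bond lengths are given for the start and the end, as too few were checked. Does the hydride go first and wait for the proton? A stop on the way, at an ion pair in which only the hydride has moved, is not ruled out by this method, and it would mean a second saddle point.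

Now the energies. OrbMol v2 aims to copy ωB97M-V/def2-TZVPD, and a small network trained at this level on like steps corrected the electronic energies. Zero-point energy is left out of the electronic energies, while a hydrogen moves in this step. Gas-phase electronic energy is meant, measured from the first minimum. The climb to the transition state takes a barrier that comes to 21.0 kcal/mol. A single conformer and arrangement of the partners was followed, and a lower one is not ruled out. Counted from the start, the final form is 7.7 kcal/mol higher, and the second minimum faces a return barrier of 13.3 kcal/mol. The other steps of the cycle were left out.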